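The trifluoromethyl member is `C[N+:8](=[CH2:2])[C-:4](C(F)(F)F)[C:6](C(F)(F)F)=[O:5]>>C[N:8]1[CH2:2][O:5][C:6](C(F)(F)F)=[C:4]1C(F)(F)F`, and the propyl member is `CCC[C:6]([C-:4](C(F)(F)F)[N+:8](C)=[CH2:2])=[O:5]>>CCC[C:6]1=[C:4](C(F)(F)F)[N:8](C)[CH2:2][O:5]1`. The pair shown is made of two reactions of a single class: each time, from left to right as drawn, a ring closure of an acyl azomethine ylide to a 4-oxazoline. The single change between the two structures is the group on C6: a trifluoromethyl group in the trifluoromethyl member, a propyl group in the propyl member. On the left-hand side of each reaction stands an open-chain ylide with formal charges of opposite sign on two neighbouring atoms: N8 is positive and carries a methyl group and a double bond to the methylene carbon C2, while C4, negative, joins N8 to the carbonyl carbon C6 and carries a trifluoromethyl group of its own. On the right-hand side stands a neutral five-membered ring. Its atoms in sequence are N8, C2, O5, C6 and C4. In both members the new bond is C2-O5, which closes the ring. C4-C6 rises to a double bond, while N8-C2 and C6-O5 each drop to a single bond. The changed group is attached directly to C6 on both sides, and C6 is itself an atom whose bonds change: a carbonyl carbon on the left, a ring carbon of the new double bond on the right. Through C6 the group is linked to C4 and O5; N8 and C2 stand further off. Structures are not part of the comparison: reactants and products are those of B3LYP-D3(BJ)/def2-SVP, and so are the harmonic frequencies; what is compared throughout is the reaction energy at B3LYP-D3(BJ)/def2-SVP in the gas phase; right-hand side less left-hand side, taken between the reactant and the product, each at its lowest located minimum: that is either member's reaction energy; reaction energies are ranked with their signs, the more negative being the lower, and not ranked at 1.0 kcal/mol or less apart; a molecule's zero-point-corrected energy takes in, beside the electronic energy, the energy that its harmonic vibrations keep at absolute zero. For the reaction energy in electronic energy the calculation returns -8.0 kcal/mol for the trifluoromethyl member and -11.6 kcal/mol for the propyl member; the difference comes to 3.6 kcal/mol, and the lower value belongs to the propyl member. The trifluoromethyl member's reaction energy in the zero-point-corrected energy amounts to -7.1 kcal/mol, the propyl member's to -10.5 kcal/mol; the two differ by 3.4 kcal/mol, with the propyl member the lower. The difference, the propyl member's reaction energy less the trifluoromethyl member's, is itself a reaction energy: that of a formal exchange, the propyl member's reaction run forwards and the trifluoromethyl member's run backwards. The shifts from electronic energy to the zero-point-corrected energy are +0.9 kcal/mol (the trifluoromethyl member) and +1.1 kcal/mol (the propyl member); the difference between the two changes by 0.2 kcal/mol, from -3.6 kcal/mol to -3.4 kcal/mol. Within the class (30 counted pairs from 33 reactions), signs aside, the median is 1.1 kcal/mol for a reaction energy's shift and 0.1 kcal/mol for a difference's change, and 0.2 kcal/mol bounds the change in eight pairs out of ten; 23 pairs can be ranked in electronic energy, and in the zero-point-corrected energy the ranking is unchanged in 23, reversed in none and lost, as too close, in none; this pair is one of the pairs counted for the class. In the case of one more pair from this class, the difference in the zero-point-corrected energy can be put equal to the one in electronic energy, a rule that is off by 0.2 kcal/mol or less eight times out of ten; the lower member stays the lower in 23 of 23 pairs that can be ranked; one reaction energy alone shifts by 1.1 kcal/mol in the median, at least double the 0.1 kcal/mol of a difference; the counts compare one setting with the other and give no verdict on the harmonic treatment. Carried over unchanged, this pair's difference would be off by 0.2 kcal/mol, within the 0.2 kcal/mol allowed; the propyl member stays the lower member, in electronic energy and in the zero-point-corrected energy.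

How often such an estimate holds was counted on some computed cases of the class; for further cases it may hold less often.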